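`[H]/N=[C:2]([O:6]N)/[CH:7]=[CH:3]\C`

An imine nitrogen bearing one hydrogen and an aminooxy oxygen share C2, and a methyl group sits on C3, at the other end of the alkene, in the step `[H]/N=[C:2]([O:6]N)/[CH:7]=[CH:3]\C>>C[CH:3]([O:6]N)[CH:7]=[C:2]=N`. The steps of one class all share one pattern of changing bonds between the same elements; in this step a carbon-oxygen bond forms, a carbon-oxygen bond breaks, a carbon-carbon single bond becomes a double bond and a carbon-carbon double bond becomes a single bond; the members are steps that start from one molecule, taken from two public data sets and computed anew. The class takes in which changing bonds share an atom and leaves out all else in a structure; in size the members go up to 10 non-hydrogen atoms. The reactant is an open chain of seven non-hydrogen atoms, with the carbons C2, C7 and C3 in a row. The oxygen O6 links C2 to an amino group. C7 bears one hydrogen and stands between C2 and C3, and C3 bears one hydrogen beside its methyl group. C3-O6 forms and C2-O6 breaks. C7-C3 drops to a single bond, and C2-C7 rises to a double bond. At the saddle point the reacting atoms C2, C7, C3 and O6 form a ring of four atoms. The product is an open-chain isomer of the reactant. C3 now bears the aminooxy group through O6 beside its methyl group, one hydrogen and C7, and C2 bears two double bonds, one to C7 and one to the nitrogen. Barriers from the minimum at the reactant end of the path, in electronic energy, in the gas phase, on geometries optimised at B3LYP-D3(BJ)/def2-SVP. Between B3LYP/def2-SVP and B3LYP-D3(BJ)/def2-SVP this step's barrier moves by -0.9 kcal/mol: from 60.4 kcal/mol to 59.5 kcal/mol. Over 302 steps of the class, computed alike, that change has a median of -0.4 kcal/mol; its middle eight tenths run from -1.1 kcal/mol to +0.2 kcal/mol: this step lies inside that span. A small median move, -0.4 kcal/mol: the allowance is what to mind; for a next step computed alike expect the barrier at B3LYP-D3(BJ)/def2-SVP within 0.7 kcal/mol of its barrier at B3LYP/def2-SVP plus the class's median: of the steps counted, eight of ten or more bear that out. Taken as it is, this step's barrier at B3LYP/def2-SVP misses the one at B3LYP-D3(BJ)/def2-SVP by 0.9 kcal/mol; the sum with the median, 60.0 kcal/mol, is 0.5 kcal/mol off, within the allowance. This step is itself among the 302 steps counted.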